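`CC(=O)[CH:3]=[N+:4]=[N-:5].C[C:1](CO)=[CH2:7]`

The acetyl group sits on C3, and a methyl group and a hydroxymethyl group sit on C1, as the drawing of the reaction shows: `CC(=O)[CH:3]=[N+:4]=[N-:5].C[C:1](CO)=[CH2:7]>>CC(=O)[C@H:3]1[N:4]=[N:5][CH2:7][C@@:1]1(C)CO`. The step drawn here, read from left to right, is a 1,3-dipolar cycloaddition of a diazo compound to an alkene.

The diazo partner, `CC(=O)[CH:3]=[N+:4]=[N-:5]`, is a small ketone: a methyl group on a carbonyl carbon, and that carbonyl carbon joined directly to C3. C3 carries one hydrogen and the nitrogen chain, which runs from C3 to N4 to N5. The formal plus charge stands on N4 and the formal minus charge on N5. The alkene, `[CH2:7]=[C:1](C)CO`, is an allylic alcohol. C7 is the plain methylene end of its double bond, with two hydrogens and no other group. C1 is the other end of that double bond and carries no hydrogen: its two groups are the methyl and the hydroxymethyl, and the oxygen of the hydroxymethyl stands one carbon away from C1. As drawn, the ketone carbonyl and the hydroxyl group keep all their bonds.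

Two bonds form. C3-C1 is a new bond between the diazo carbon and the substituted end of the alkene. N5-C7 is a new bond between the terminal nitrogen and the methylene end. C3-N4 drops to a single bond, and C1-C7 drops to a single bond. Between N4 and N5 the drawing has a double bond on both sides of the arrow, and the two formal charges are gone in the product.

The product, `CC(=O)[C@H:3]1[N:4]=[N:5][CH2:7][C@@:1]1(C)CO`, is a five-membered ring of three carbons and two nitrogens. Walking round it from C3, one meets N4, N5, C7 and C1. C3 keeps its hydrogen and the acetyl group. C1 keeps the methyl and the hydroxymethyl group and now has four carbon neighbours. C7 remains a methylene, now set between N5 and C1. The acetyl group and the hydroxymethyl group thus stand on neighbouring ring carbons, and the drawing gives both C3 and C1 a defined configuration.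

At the saddle point the reacting atoms form a ring of five atoms: C3, C1, C7, N5 and N4. The calculation follows a path from that saddle point down to both ends.

At B3LYP-D3(BJ)/def2-SVP in the gas phase: electronic energies, counted from the complex of the two partners; a bond's progress is the share made of its change in Wiberg bond order between the path's two ends. This step's barrier is 26.3 kcal/mol and its reaction energy -14.7 kcal/mol. The saddle point in numbers: C3-C1 2.29 Å (bond order 0.33) and N5-C7 2.14 Å (bond order 0.39). On the mean the two forming bonds have come 37% of their way at the saddle point; the 657 steps of its class computed alike show a median of 34%, eight of ten between 27% and 39%: this step lies inside that span. Cut in two at their median reaction energy, -23.3 kcal/mol, these steps part so: the more downhill half has its saddle points at a median of 32%, the other half at 37%: in this class the bonds have come less far at the saddle points of the more downhill steps; this step is of the less downhill half. The 87 classes computed alike, cut in three by their median reaction energies: in the most downhill third (-107.9 kcal/mol to -31.5 kcal/mol) the classes' saddle points lie at a median of 27%, in the middle third at 39%, in the third at the uphill end (-9.5 kcal/mol to +39.7 kcal/mol) at 51%; this step's class, at -23.3 kcal/mol, is of the middle third; for related steps textbooks know this direction, the more downhill the earlier the saddle point, as the Hammond postulate. A next step of this step's class has 7 points to allow for around the class's median: eight of ten or more of its steps keep within that; less far the more downhill that next step is. For steps of this kind the more reliable ωB97M-V/def2-TZVP puts the reaction energy about 8 kcal/mol lower than B3LYP-D3(BJ)/def2-SVP does, which would make it about -23 kcal/mol for this step. At ωB97M-V/def2-TZVP the median reaction energy for this step's class would be about -31 kcal/mol in place of -23.3 kcal/mol.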